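`Clc1ccc([CH:5]=[N+:4]=[N-:1])cc1.C[C:8]1=[CH:2]C1`

Two bonds have to be made here: C5-C8 forms and N1-C2 forms. No bond is cut outright. The partners are the diazo compound `Clc1ccc([CH:5]=[N+:4]=[N-:1])cc1` and the methyl-substituted cyclopropene `C[C:8]1=[CH:2]C1`. C5 is the carbon that carries the chlorophenyl ring, and it is joined through N4 to the terminal nitrogen N1. C8 is the ring carbon with the methyl group, and C2 is its partner in the double bond of the small ring.

Reading the drawn structures through to `C[C@@:8]12C[C@@H:2]1[N:1]=[N:4][C@@H:5]2c1ccc(Cl)cc1`, C5-N4 drops to a single bond. C8-C2 drops to a single bond as well, and it stays as the edge shared by the two fused rings. The three-membered ring survives in the product, now fused to a new ring that holds both nitrogens. At the saddle point the reacting atoms C5, N4, N1, C2 and C8 form a ring of five atoms.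

What does a chemist at the desk want from such a step? How high is the barrier, and how much energy is set free? And how far does each answer depend on the level named next to it? The saddle point and the minima on both sides were optimised once, and every other level is a single point on those structures. A word on conventions: unless something else is named, an energy here is an electronic energy at B3LYP-D3(BJ)/def2-SVP in the gas phase, and a barrier is counted from the separated molecules.

At the geometry's own level the calculation finds a 7.9 kcal/mol barrier in electronic energy above the separated molecules at B3LYP-D3(BJ)/def2-SVP in the gas phase. With it comes a reaction energy of -52.2 kcal/mol in electronic energy between the separate, relaxed molecules of the two sides at B3LYP-D3(BJ)/def2-SVP in the gas phase.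

Next is the level with the same functional name and another basis set. It yields a 15.6 kcal/mol barrier in electronic energy above the separated molecules at B3LYP/6-31G(d)//B3LYP-D3(BJ)/def2-SVP in the gas phase. Put as a difference, in electronic energy in the gas phase, the change from B3LYP-D3(BJ)/def2-SVP to B3LYP/6-31G(d)//B3LYP-D3(BJ)/def2-SVP raises the barrier, counted from the separated molecules, by 7.7 kcal/mol. Its value for the whole reaction is a reaction energy of -47.4 kcal/mol in electronic energy between the separate, relaxed molecules of the two sides at B3LYP/6-31G(d)//B3LYP-D3(BJ)/def2-SVP in the gas phase.

Then the two levels that share a second functional name. The one with the Pople-type basis set has a 10.2 kcal/mol barrier in electronic energy above the separated molecules at M06-2X/6-31G(d)//B3LYP-D3(BJ)/def2-SVP in the gas phase. Against the geometry's own level, in electronic energy in the gas phase, the change from B3LYP-D3(BJ)/def2-SVP to M06-2X/6-31G(d)//B3LYP-D3(BJ)/def2-SVP raises the barrier, counted from the separated molecules, by 2.3 kcal/mol. The product side lies at a reaction energy of -60.5 kcal/mol in electronic energy between the separate, relaxed molecules of the two sides at M06-2X/6-31G(d)//B3LYP-D3(BJ)/def2-SVP in the gas phase.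

Its triple-zeta companion returns a 13.4 kcal/mol barrier in electronic energy above the separated molecules at M06-2X/def2-TZVP//B3LYP-D3(BJ)/def2-SVP in the gas phase. Here in electronic energy in the gas phase, the change from B3LYP-D3(BJ)/def2-SVP to M06-2X/def2-TZVP//B3LYP-D3(BJ)/def2-SVP raises the barrier, counted from the separated molecules, by 5.5 kcal/mol. For the reaction as a whole this level has a reaction energy of -53.7 kcal/mol in electronic energy between the separate, relaxed molecules of the two sides at M06-2X/def2-TZVP//B3LYP-D3(BJ)/def2-SVP in the gas phase.

One level remains, with the basis set of the geometry's own level. It reports a 7.7 kcal/mol barrier in electronic energy above the separated molecules at PBE0-D3(BJ)/def2-SVP//B3LYP-D3(BJ)/def2-SVP in the gas phase, along with a reaction energy of -60.7 kcal/mol in electronic energy between the separate, relaxed molecules of the two sides at PBE0-D3(BJ)/def2-SVP//B3LYP-D3(BJ)/def2-SVP in the gas phase. As for the difference, in electronic energy in the gas phase, the change from B3LYP-D3(BJ)/def2-SVP to PBE0-D3(BJ)/def2-SVP//B3LYP-D3(BJ)/def2-SVP moves the barrier, counted from the separated molecules, by 0.2 kcal/mol, which counts as about the same.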